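`F[C:1](=[CH2:3])[CH:5]=[O:2].CCO[C:7](C)=[CH2:8]`

Fluorine sits on C1 of `[CH2:3]=[C:1](F)[CH:5]=[O:2]`, the carbon that joins the methylene end C3 to the aldehyde carbon C5, and C5 carries O2 by a double bond. In `[CH2:8]=[C:7](C)OCC`, C7 bears an ethoxy group and a methyl group, and a double bond links it to the methylene end C8. The whole step is drawn as `F[C:1](=[CH2:3])[CH:5]=[O:2].CCO[C:7](C)=[CH2:8]>>CCO[C@@:7]1(C)[O:2][CH:5]=[C:1](F)[CH2:3][CH2:8]1`. The step drawn here, read from left to right, is a hetero-Diels-Alder reaction of a heterodiene with an alkene. Two bonds form, C3-C8 and O2-C7, and a six-membered ring closes. C1-C5 rises to a double bond, while C3-C1, C5-O2 and C8-C7 each drop to a single bond.

The forecaster reasoned that the ethoxy oxygen would feed electron density into C8 and leave C7 as the site of positive charge. The forecaster thought that C3 would be the electron-poor carbon of the heterodiene. The forecaster concluded that C8 would attack C3 and that C3-C8 would change before O2-C7. The forecaster pictured O2 as only beginning to approach C7 at the transition state. The forecaster judged that the transition state would therefore lie early. The forecaster argued that the nascent charges would be stabilised within one assembly, so the path should run in one stage through a single transition state. The forecaster reasoned that the electronic match of the two partners would keep the barrier down.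

Here the level is B3LYP-D3(BJ)/def2-SVP in the gas phase, energies are told in electronic energy and a barrier is measured from the complex of the two partners, save where something else is named. The transition state computed for this step is the endo one. Endo and exo go by the alkene's methyl group here, and not by its ether group. The charges are IAO charges and the bond orders are of Wiberg's kind, in the IAO basis. In the calculation, the atoms to watch are C3 and C8 on one side and O2 and C7 on the other: 2% of the way along the stretch of the path in which the bonds change, the electronic energy at B3LYP-D3(BJ)/def2-SVP in the gas phase lies 7.7 kcal/mol above the complex of the two partners; C3-C8 measures 2.55 Å (bond order 0.10), O2-C7 measures 3.31 Å (0.02).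

Where does the transition state lie? The transition state is reached at 25% of the stretch of the path in which the bonds change. The blind forecast that the transition state would be early holds: judged by how far the bond changes have come at the transition state, 32% on average (under 40% early, over 60% late), the transition state is early; the per cent of the stretch says where it lies on the way, which is another measure.

The climb to the transition state comes out as a 22.6 kcal/mol barrier in electronic energy above the complex of the two partners at ωB97M-V/def2-TZVP//B3LYP-D3(BJ)/def2-SVP in the gas phase. On the path's own footing it comes to a 16.3 kcal/mol barrier in electronic energy above the complex of the two partners at B3LYP-D3(BJ)/def2-SVP in the gas phase. The blind forecast of 15.0 kcal/mol for the barrier in electronic energy above the complex of the two partners at B3LYP-D3(BJ)/def2-SVP in the gas phase came out 1.3 kcal/mol too low, which counts as a hit.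

Do C3-C8 and O2-C7 change together or one after the other? C3-C8 reaches half of its change at 23% of the stretch of the path in which the bonds change, and O2-C7 reaches half of its change at 80% of that stretch. As to the sequence, the blind forecast that C3-C8 would change before O2-C7 along the path holds: along the path C3-C8 changes before O2-C7. The forecast that the path would run in one stage does not hold: the path runs in two stages through a single transition state, with no minimum between them.

Following C3-C8 and O2-C7 onward, 100% of the way along the stretch of the path in which the bonds change, the electronic energy at B3LYP-D3(BJ)/def2-SVP in the gas phase lies 14.8 kcal/mol below the complex of the two partners; C3-C8 measures 1.54 Å (bond order 0.99), O2-C7 measures 1.53 Å (0.82). The path goes on beyond the point at 100% of that stretch: the energy there is still 14.7 kcal/mol above the minimum at the product end of the path. The calculation gives a reaction energy that comes to -29.5 kcal/mol in electronic energy between the minima at the two ends of the path at B3LYP-D3(BJ)/def2-SVP in the gas phase.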